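Bonds to make in `COC(=O)[C:5]#[N+:3][S-:8].C[C:9](C)=[CH:4]C=O>>COC(=O)[C:5]1=[N:3][S:8][C@H:4](C=O)[C:9]1(C)C`: C5-C9 and S8-C4, with nothing broken outright.

The step drawn here, read from left to right, is a 1,3-dipolar cycloaddition of a nitrile sulfide to an alkene.

The other two changes are changes of bond order. C9-C4, the double bond of the alkene, drops to a single bond. C5-N3, drawn as a triple bond on the left, is drawn as a double bond on the right.

Now the molecules, as drawn. The nitrile sulfide is a chain of three atoms, C5, N3 and S8, with a formal plus charge on N3 and a formal minus charge on S8. C5 carries a methyl ester group, and S8 has N3 as its one neighbour. The partner is a small unsaturated aldehyde. C9 carries two methyl groups and no hydrogen, while C4 carries one hydrogen and the formyl group.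

Both partners have two unlike ends, and the drawing pairs them in one particular way: the ester-bearing C5 joins the dimethyl carbon C9, and S8 joins the formyl-bearing C4.

What is new in the product is a five-membered ring of C5, N3, S8, C4 and C9, neutral as drawn, with both formal charges gone. C5 keeps its ester group and now has a ring double bond to N3. C9 is now a quaternary ring carbon with its two methyl groups. C4 is now a stereocentre bearing S8, the formyl group and its hydrogen, drawn as one configuration.

On geometries from B3LYP-D3(BJ)/def2-SVP throughout: electronic energies in the gas phase, with barriers from the separated molecules. From M06-2X/def2-TZVP to ωB97M-V/def2-TZVP this step's barrier goes from 9.6 kcal/mol to 8.4 kcal/mol: by -1.2 kcal/mol. The 453 steps of its class computed alike show -1.4 kcal/mol in the median for that change, eight of ten between -2.0 kcal/mol and -0.9 kcal/mol: this step lies inside that span. In eight of ten or more of these steps the class's median, added to the barrier at M06-2X/def2-TZVP, gave the barrier at ωB97M-V/def2-TZVP to within 0.6 kcal/mol: on a next step of the class computed alike allow for that much. For this step the sum is 8.2 kcal/mol and the barrier at ωB97M-V/def2-TZVP 8.4 kcal/mol: 0.2 kcal/mol apart, within the allowance.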